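What is the barrier of the step `O=[C:9]1[CH:7]=[C:4](C(F)(F)F)[C@H:2]1Oc1ccccc1>>O=[C:9]=[CH:7]/[C:4](C(F)(F)F)=[CH:2]\Oc1ccccc1`, and what does its transition state look like?

The forecaster had the two structures, the bonds that change, the level and the medium in front of it, and it had no number from the calculation. The drawing alone offers the following. The reactant holds a four-membered ring. C9 carries the carbonyl oxygen, C4 the trifluoromethyl group and C2 the phenoxy group, and C7 and C4 share the ring double bond. On the product side the ring is gone: C9-C2 breaks, C9-C7 rises to a double bond, C4-C2 rises to a double bond, and C7-C4 drops to a single bond. C9 stands there as the central carbon of a ketene, and C2 is an alkene carbon bearing the phenoxy group. As drawn, from left to right, this step is an electrocyclic ring opening of a cyclobutenone to a vinylketene.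

The forecaster reasoned that the phenoxy group on C2 should donate electron density into the breaking bond and should ease its cleavage. The forecaster argued that the trifluoromethyl group on C4 should weaken the ring pi bond by withdrawing electron density. Both groups should therefore trim the barrier below that of the bare cyclobutenone. The forecaster pictured C9-C2 at the transition state as stretched and still partly bonded. It reasoned that the phenoxy donor should make that stretch a little smaller. The forecaster judged the step strongly exothermic, and it concluded that the transition state should be early.

Energy comes first. Barriers are counted from the reactant at its lowest located minimum; unless something else is named they are given in electronic energy, in the gas phase, at ωB97M-V/def2-TZVP//B3LYP-D3(BJ)/def2-SVP. The calculation gives a barrier in electronic energy above the reactant at its lowest located minimum at ωB97M-V/def2-TZVP//B3LYP-D3(BJ)/def2-SVP in the gas phase that comes to 35.3 kcal/mol. The blind forecast of 24.0 kcal/mol for the barrier in electronic energy above the reactant at its lowest located minimum at ωB97M-V/def2-TZVP//B3LYP-D3(BJ)/def2-SVP in the gas phase came out 11.3 kcal/mol too low.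

Now the length of the breaking bond. The optimised structures place C9-C2 at 1.57 Å at the reactant end of the path and C9-C2 at 2.09 Å at the transition state. The forecast of 2.08 Å for C9-C2 came out 0.01 Å too short, which counts as a hit.

What remains is the look of the transition state, and for that the bonds must be read one by one. By bond order is meant the Wiberg bond order in the IAO basis, by charge the IAO charge, at B3LYP-D3(BJ)/def2-SVP. Of the bonds that change, the one that breaks shows a C9-C2 bond order of 0.41 at the transition state. The remaining three show a C9-C7 bond order of 1.30, a C4-C2 bond order of 1.27 and a C7-C4 bond order of 1.44. C9-C2 has covered 57% of the way to its product bond order. Along the path the bonds change in one stage. As for the position of the transition state on the path, the blind forecast that the transition state would be early does not hold: the saddle point is central.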